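`Br[c:4]1o[cH:7][cH:8][cH:1]1.C1CC1[CH:3]=[O:2]`

Two bonds have to be made in this step: C7-C3 forms between the furan ring and the aldehyde carbon, and C4-O2 forms between the bromine-bearing ring carbon and the aldehyde oxygen. No bond of the drawn structures breaks outright. Within the furan, C7-C8 drops to a single bond, C1-C4 drops to a single bond, and C8-C1 rises to a double bond; in the aldehyde, C3-O2 drops to a single bond. The reactants are `Br[c:4]1o[cH:7][cH:8][cH:1]1` and `C1CC1[CH:3]=[O:2]`, and the product is the bicyclic `Br[C@@:4]12O[C@@H:7]([CH:8]=[CH:1]1)[C@@H:3](C1CC1)[O:2]2`, in which the ring oxygen of the former furan bridges C4 and C7 while O2 and C3 make up the second bridge. The cyclopropyl group stays on C3 and the bromine on C4 throughout.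

At the saddle point the reacting atoms C7, C8, C1, C4, O2 and C3 form a ring of six atoms, and the arrangement located is the endo one. That saddle point, and the minima on both sides of it, were optimised at B3LYP-D3(BJ)/def2-SVP in the gas phase; each further level enters as a single point on those geometries.

What a review has to ask of such a case is narrow. How high is the barrier of this cycloaddition, and how does the number differ when another level is applied to this one saddle point? A convention is needed to begin with: barriers are counted from the separated molecules; unless something else is named they are given in electronic energy, in the gas phase, at B3LYP-D3(BJ)/def2-SVP.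

The shifts come before the absolute values. Keeping the name of the method and changing the basis set is the opening variation, and here going from B3LYP-D3(BJ)/def2-SVP to B3LYP-D3(BJ)/def2-TZVP//B3LYP-D3(BJ)/def2-SVP, in electronic energy in the gas phase, raises the barrier, counted from the separated molecules, by 2.6 kcal/mol. For the next level in the series, going from B3LYP-D3(BJ)/def2-SVP to M06-2X/def2-TZVP//B3LYP-D3(BJ)/def2-SVP, in electronic energy in the gas phase, raises the barrier, counted from the separated molecules, by 2.5 kcal/mol. For the remaining one, going from B3LYP-D3(BJ)/def2-SVP to ωB97M-V/def2-TZVP//B3LYP-D3(BJ)/def2-SVP, in electronic energy in the gas phase, moves the barrier, counted from the separated molecules, by 0.5 kcal/mol, which counts as about the same. These three statements concern this saddle point alone, and nothing in them says which of the values is the right one.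

Now the barriers themselves, in the same order of levels. At the level of the geometry the cycloaddition has a barrier in electronic energy above the separated molecules at B3LYP-D3(BJ)/def2-SVP in the gas phase that comes to 27.0 kcal/mol. With the second basis set the calculation gives a barrier in electronic energy above the separated molecules at B3LYP-D3(BJ)/def2-TZVP//B3LYP-D3(BJ)/def2-SVP in the gas phase that comes to 29.6 kcal/mol. The third level yields a barrier in electronic energy above the separated molecules at M06-2X/def2-TZVP//B3LYP-D3(BJ)/def2-SVP in the gas phase that comes to 29.5 kcal/mol. The fourth returns a barrier in electronic energy above the separated molecules at ωB97M-V/def2-TZVP//B3LYP-D3(BJ)/def2-SVP in the gas phase that comes to 27.5 kcal/mol.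

What does the product cost or return relative to the two reactants? The reaction energy is taken through the same four levels. The series opens with a reaction energy of 8.2 kcal/mol in electronic energy between the separate, relaxed molecules of the two sides at B3LYP-D3(BJ)/def2-SVP in the gas phase. Next stands a reaction energy of 12.5 kcal/mol in electronic energy between the separate, relaxed molecules of the two sides at B3LYP-D3(BJ)/def2-TZVP//B3LYP-D3(BJ)/def2-SVP in the gas phase. Then comes a reaction energy of 5.7 kcal/mol in electronic energy between the separate, relaxed molecules of the two sides at M06-2X/def2-TZVP//B3LYP-D3(BJ)/def2-SVP in the gas phase. The series closes with a reaction energy of 3.1 kcal/mol in electronic energy between the separate, relaxed molecules of the two sides at ωB97M-V/def2-TZVP//B3LYP-D3(BJ)/def2-SVP in the gas phase.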